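Step to keep for later, as drawn: `CC[N+:7](=[CH2:2])[O-:1].C/[N:9]=[CH:5]/CC(F)F>>CC[N:7]1[CH2:2][C@H:5](CC(F)F)[N:9](C)[O:1]1`. On the left, the nitrone `[CH2:2]=[N+:7]([O-:1])CC` has an ethyl group on N7, which bears a formal plus charge; O1 bears a formal minus charge, and C2 is a bare methylene end, doubly bonded to N7. The imine `C/[N:9]=[CH:5]/CC(F)F` has a methyl group on N9, and C5, doubly bonded to N9, holds one hydrogen and a side chain: a methylene linked to a difluoromethyl group. The step drawn here, read from left to right, is a 1,3-dipolar cycloaddition of a nitrone to an imine. This way round is one of two ways in which these two partners could add; calculation alone does not settle which way such partners take in an experiment. On the right stands `CC[N:7]1[CH2:2][C@H:5](CC(F)F)[N:9](C)[O:1]1`, one neutral molecule with a saturated five-membered ring of C2, C5, N9, O1 and N7; the ring holds three heteroatoms, and neither formal charge remains. Two bonds form: C2-C5 joins the methylene end of the nitrone to the imine carbon, and O1-N9 joins the nitrone oxygen to the imine nitrogen. C2-N7 drops to a single bond, and C5-N9 drops to a single bond. C2 is now a ring methylene between N7 and C5. C5 is a stereocentre with its configuration drawn, carrying its hydrogen and the side chain. N9 ends up bonded to three atoms: C5, O1 and its methyl carbon. By reaction energy is meant the difference between the separate, relaxed molecules of the two sides; the geometries come from B3LYP-D3(BJ)/def2-SVP and stay the same at both levels; the comparison is of electronic energies in the gas phase. At B3LYP/def2-SVP this step's reaction energy is 8.4 kcal/mol; at B3LYP-D3(BJ)/def2-SVP it is 0.9 kcal/mol, a shift of -7.5 kcal/mol. For this class (73 counted steps), the shift has its median at -7.5 kcal/mol; -8.5 kcal/mol to -6.2 kcal/mol holds eight of ten; this step is not among those counted; it lies inside that span. For a further step of this class, the reaction energy at B3LYP-D3(BJ)/def2-SVP is estimated as the one at B3LYP/def2-SVP less 7.5 kcal/mol; 1.3 kcal/mol is the margin, as far as that span reaches from the median; that margin is on the change of level alone. Worked on this step, 8.4 kcal/mol less 7.5 kcal/mol makes 0.9 kcal/mol: the value at B3LYP-D3(BJ)/def2-SVP, to the tenth.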